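The reaction `C/[N:3]=[N+:2](\C)[N-:9]C(=O)C(F)(F)F.C/[CH:8]=[CH:1]/CC#N>>C[N:3]1[N:2](C)[N:9](C(=O)C(F)(F)F)[C@H:1](CC#N)[C@H:8]1C` brings a methyl group on N3, a methyl group on the positively charged N2 and a trifluoroacetyl group on the negatively charged N9 to an alkene with a methyl group on C8 and a cyanomethyl group on C1. As drawn, from left to right, this step is a 1,3-dipolar cycloaddition of an azimine to an alkene. The drawn product holds a five-membered ring of three nitrogens and two carbons. N3-C8 and N9-C1 form as new bonds, N3-N2 drops to a single bond and C8-C1 drops to a single bond.

The forecaster reasoned that the trifluoroacetyl group would pull electron density out of N9 and blunt its nucleophilicity. It reasoned that the alkene should be essentially unactivated, with the cyano group one carbon removed from C1. The forecaster concluded that neither partner was strongly polarised toward the other, so that the barrier should be higher than for an azimine attacking an electron-poor alkene. For the reaction energy, the forecaster reasoned that two strong carbon-nitrogen sigma bonds would replace the carbon-carbon pi bond and the formal nitrogen-nitrogen double bond. It thought that the lost delocalisation of the azimine and the supposedly lost conjugation of N9 with the carbonyl (a mistake, as N9 is still a conjugated amide nitrogen in the drawn product) would cost something, and that the two adjacent nitrogen-nitrogen single bonds of the new ring would be weak. The forecaster judged that the net change should be clearly exothermic.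

The level is ωB97M-V/def2-TZVP//B3LYP-D3(BJ)/def2-SVP in the gas phase and the energies are given in electronic energy, unless something else is named; a barrier is counted from the separated molecules. This step's numbers are for its endo transition state. The calculation finds a barrier in electronic energy above the separated molecules at ωB97M-V/def2-TZVP//B3LYP-D3(BJ)/def2-SVP in the gas phase that comes to 14.7 kcal/mol. The blind forecast of 17.5 kcal/mol for the barrier in electronic energy above the separated molecules at ωB97M-V/def2-TZVP//B3LYP-D3(BJ)/def2-SVP in the gas phase was 2.8 kcal/mol too high.

Starting the count at the complex of the two partners, the calculation reaches a barrier in electronic energy above the complex of the two partners at ωB97M-V/def2-TZVP//B3LYP-D3(BJ)/def2-SVP in the gas phase that comes to 20.4 kcal/mol. Counted from the complex of the two partners the barrier in electronic energy at B3LYP-D3(BJ)/def2-SVP in the gas phase is 9.1 kcal/mol higher than counted from the separated molecules. One caution: in a basis of this size each partner borrows the other's basis functions once the two are close, which lowers the complex and the transition state by a few kcal/mol against the separated molecules (basis-set superposition).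

The next thing to vary is the level of theory, on unchanged geometries. With the saddle point and the minima on both sides kept as optimised at B3LYP-D3(BJ)/def2-SVP, the barrier in electronic energy above the separated molecules in the gas phase comes to 5.3 kcal/mol at B3LYP-D3(BJ)/def2-SVP, 5.2 kcal/mol at B3LYP-D3(BJ)/6-31G(d), 12.2 kcal/mol at ωB97X-D/6-311+G(d,p) and 14.7 kcal/mol at ωB97M-V/def2-TZVP. Two of these figures can also be read as shifts. Set against B3LYP-D3(BJ)/def2-SVP, B3LYP-D3(BJ)/6-31G(d)//B3LYP-D3(BJ)/def2-SVP moves the barrier, counted from the separated molecules, by 0.1 kcal/mol, which counts as about the same, both in electronic energy in the gas phase. Set against B3LYP-D3(BJ)/def2-SVP, ωB97X-D/6-311+G(d,p)//B3LYP-D3(BJ)/def2-SVP raises the barrier, counted from the separated molecules, by 6.9 kcal/mol, both in electronic energy in the gas phase.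

Continuum solvent models come last. Going from the gas phase to a conductor-like polarizable continuum model of acetonitrile at B3LYP-D3(BJ)/def2-SVP, in electronic energy, raises the barrier, counted from the separated molecules, by 6.0 kcal/mol, and going from the gas phase to the SMD (solvation model based on density) continuum model of acetonitrile at B3LYP-D3(BJ)/def2-SVP, in electronic energy, raises the barrier, counted from the separated molecules, by 5.8 kcal/mol. Going from the gas phase to a conductor-like polarizable continuum model of toluene at B3LYP-D3(BJ)/def2-SVP, in electronic energy, raises the barrier, counted from the separated molecules, by 3.2 kcal/mol, and going from the gas phase to the SMD (solvation model based on density) continuum model of toluene at B3LYP-D3(BJ)/def2-SVP, in electronic energy, raises the barrier, counted from the separated molecules, by 2.5 kcal/mol.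

The step leads to the triazolidine ring. The path closes with a reaction energy of -29.7 kcal/mol in electronic energy between the minima at the two ends of the path at ωB97M-V/def2-TZVP//B3LYP-D3(BJ)/def2-SVP in the gas phase. The same minima carry a reaction energy of -26.7 kcal/mol in electronic energy between the minima at the two ends of the path at B3LYP-D3(BJ)/def2-SVP in the gas phase. The two sides show a reaction energy of -49.7 kcal/mol in electronic energy between the separate, relaxed molecules of the two sides at ωB97M-V/def2-TZVP//B3LYP-D3(BJ)/def2-SVP in the gas phase. The blind forecast of -26.0 kcal/mol for the reaction energy in electronic energy between the separate, relaxed molecules of the two sides at ωB97M-V/def2-TZVP//B3LYP-D3(BJ)/def2-SVP in the gas phase was 23.7 kcal/mol too high.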